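In `[CH2:6]=[N+:8]=[N-:2].FC(F)(F)[C:7]#[N:9]>>FC(F)(F)[C:7]1=[N:9][N:2]=[N:8][CH2:6]1`, a trifluoromethyl group sits on the nitrile carbon C7, and two hydrogens sit on the terminal carbon C6 of diazomethane, whose central nitrogen N8 carries a formal positive charge and whose terminal nitrogen N2 carries a formal negative charge. The step drawn here, read from left to right, is a 1,3-dipolar cycloaddition of a diazo compound to a nitrile. The left side holds two separate molecules: diazomethane, a chain of C6, N8 and N2, and trifluoroacetonitrile, in which C7 is triply bonded to N9. The right side holds one neutral molecule, a five-membered ring of two carbon and three nitrogen atoms. C6-C7 forms between the diazo carbon and the nitrile carbon, and N2-N9 forms between the terminal nitrogen of the diazo unit and the nitrile nitrogen. C6-N8 drops to a single bond, and C7-N9 drops to a double bond. C6 is now a ring methylene group bonded to C7 and N8. In the product, N8 and N2 are formally neutral. The energies are electronic, in the gas phase; by reaction energy is meant the difference between the separate, relaxed molecules of the two sides; one set of geometries, optimised at B3LYP-D3(BJ)/def2-SVP, serves both levels. This step's reaction energy reads -18.9 kcal/mol at B3LYP-D3(BJ)/def2-SVP and -16.0 kcal/mol at B3LYP-D3(BJ)/def2-TZVP: the reaction energy shifts by +2.9 kcal/mol. In this class, with 63 steps counted, the same change of level shifts the reaction energy by +4.6 kcal/mol in the median, by +3.6 kcal/mol to +6.5 kcal/mol in eight of ten; among those counted, this step lies under that span. As to a further step of the class, the estimate of the reaction energy at B3LYP-D3(BJ)/def2-TZVP is the value at B3LYP-D3(BJ)/def2-SVP plus 4.6 kcal/mol, with a margin of 1.9 kcal/mol, as far as that span reaches from the median; the margin is on the shift between the two levels alone, not on how accurate either level is. On this step: -18.9 kcal/mol plus 4.6 kcal/mol gives -14.3 kcal/mol, against -16.0 kcal/mol at B3LYP-D3(BJ)/def2-TZVP; the difference, 1.7 kcal/mol, is inside the margin; a step beyond the span's end nearer the median can still lie inside the margin, which is the span's longer side.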